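Notes on this one, for my own later use. Bonds to make and break in `C/[CH:7]=[CH:4]/[CH:6]=[CH:8]\[C:1](Oc1ccccc1)=[C:3]=O>>C[C@H:7]1[CH:4]=[CH:6][CH:8]=[C:1](Oc2ccccc2)[C:3]1=O`: C3-C7 is the one to make, and no bond has to break. As drawn, from left to right, this step is a six-electron ring closure of a dienylketene to a cyclohexa-2,4-dienone.

The reactant `C/[CH:7]=[CH:4]/[CH:6]=[CH:8]\[C:1](=[C:3]=O)Oc1ccccc1` is an open chain, and its reacting carbons run C7, C4, C6, C8, C1, C3. C3 is the ketene carbon: it has a double bond to oxygen and a double bond to C1. C1 bears a phenoxy group, whose oxygen links it to an unsubstituted phenyl ring. At the far end of the chain, C7 bears a methyl group and one hydrogen. C4, C6 and C8 each bear one hydrogen. Two double bonds in the chain have their geometry drawn: across C7-C4 the methyl group and C6 are trans, and across C6-C8 the atoms C4 and C1 are cis.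

Now the changes, bond by bond. C3-C7 forms and closes the chain into a ring. C3-C1 drops to a single bond. C4-C7 drops to a single bond. C8-C6 drops to a single bond. C1-C8 rises to a double bond. C6-C4 rises to a double bond. The methyl group and the phenoxy group hold no bond on this list.

The product `C[C@H:7]1[CH:4]=[CH:6][CH:8]=[C:1](Oc2ccccc2)[C:3]1=O` has a new six-membered carbon ring, closed by C3-C7. In it C3 is a ketone carbon bonded to C1 and C7, C1 bears the phenoxy group on a ring double bond, and C7 is a stereocentre, drawn as one configuration, bearing the methyl group and one hydrogen.

The geometries come from B3LYP-D3(BJ)/def2-SVP; the barriers, electronic energies in the gas phase, count from the reactant at its lowest located minimum. +1.3 kcal/mol: by so much this step's barrier moves from B3LYP-D3(BJ)/def2-SVP, 4.5 kcal/mol, to B3LYP-D3(BJ)/def2-TZVP, 5.8 kcal/mol. Of its class 66 steps are computed alike: for them that move has a median of +1.3 kcal/mol, and eight of ten lie between +0.9 kcal/mol and +1.7 kcal/mol: this step lies inside that span. In eight of ten or more of these steps the class's median, added to the barrier at B3LYP-D3(BJ)/def2-SVP, gave the barrier at B3LYP-D3(BJ)/def2-TZVP to within 0.4 kcal/mol: on a next step of the class computed alike allow for that much. On this step itself 4.5 kcal/mol with the median added gives 5.8 kcal/mol, 0.0 kcal/mol from the 5.8 kcal/mol at B3LYP-D3(BJ)/def2-TZVP: within that allowance; with nothing added the two barriers lie 1.3 kcal/mol apart; this step is one of the 66 steps counted.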